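The drawn structures come first: `c1cc(/[CH:1]=[CH:2]/[C:8](=O)c2cc(c(OC)c(c2)OC)OC)cnc1.OCC[S-:5]>>c1(/[C:8](=[CH:2]\[C@H:1]([S:5]CCO)c2cccnc2)[O-])cc(c(c(OC)c1)OC)OC`. Read left to right, the step is a conjugate addition of a thiolate to an unsaturated carbonyl compound. In the reactants, C1 and C2 are joined by a double bond, C1 bears the pyridine ring, C8 is a carbonyl carbon bearing the trimethoxyphenyl ring, and S5 carries the negative charge of the hydroxyethanethiolate. In the product, C1-S5 forms, C2-C1 falls to a single bond, C8-C2 turns into a double bond, and the oxygen on C8 ends singly bonded and carries the negative charge.

The forecaster was shown the drawings, the changing bonds, the method and what was asked, and no number. The forecaster reasoned that the soft sulfur anion would attack C1 and that the negative charge would move through C2 onto the oxygen on C8. It thought the thiolate would be a fairly well stabilised anion, not a wildly reactive one. The forecaster argued that the enone should be a strong acceptor in the gas phase. The pyridine ring should activate C1, while the trimethoxyphenyl ring should slightly weaken the acceptor. The forecaster expected the main cost to come from losing the conjugation of the enone with the pyridine ring and from moving charge off the polarisable sulfur. It expected the reaction to be modestly exothermic or nearly thermoneutral, and it concluded with a figure for the barrier. The forecaster inferred an early transition state from these estimates, with the sulfur well outside its final bonding distance. It thought a large atom like sulfur would stand at the saddle point with a long partial bond, and it inferred a distance for C1-S5 from that.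

Behind both geometries and energies stands the neural network potential OrbMol v2. The potential was trained to match ωB97M-V with def2-TZVPD. Energies and geometries both include a correction from a small network taught on similar steps at the potential's target DFT level. Barriers are counted from the partners' complex, as gas-phase electronic energy. For the step as drawn, the computation gives a barrier that comes to 3.5 kcal/mol. The blind guess of 6.0 kcal/mol for the barrier ended up 2.5 kcal/mol too high. Next comes a reaction energy of -0.4 kcal/mol between the two end minima. One conformer and arrangement of the partners was followed, and a lower one is not ruled out.

In what comes next, charges and Wiberg bond orders are those of GFN2-xTB. Across the reacting atoms the calculation gives a C1-S5 bond order of 0.40 in the transition state, a C2-C1 bond order of 1.42 and a C8-C2 bond order of 1.25. The substrate has taken up electron density at the saddle point, and the hydroxyethanethiolate has given up electron density at the transition state. Turning to the new bond, the structures show C1-S5 at 1.90 Å in the path's last minimum and C1-S5 measuring 2.37 Å in the transition state. The guess of 2.50 Å for C1-S5 ended up 0.13 Å too long. A hydrogen bond that is not drawn joins a hydroxyl hydrogen to an oxygen at the transition state and at the end. The saddle point lies below the separated partners.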